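The bonds to be made and altered carry the atom labels of the reaction as drawn: `CC/[C:5]([C:2](=[OH+])[CH:9]=[CH2:3])=[CH:7]\CC>>CC[C:5]1=[C:2](O)[CH+:9][CH2:3][C@@H:7]1CC`. The step drawn here, read from left to right, is a Nazarov cyclisation.

The reactant is an open-chain cation. Its middle carbon, C2, is double-bonded to an oxygen that bears one hydrogen and the formal positive charge, and two alkene arms stand on C2. One arm is made of C9 and C3: C9 carries one hydrogen, and C3 is an unsubstituted methylene end. The other arm is made of C5 and C7: C5 carries an ethyl group, and C7 carries one hydrogen and another ethyl group. Read along the drawing, the five carbons form the chain C3, C9, C2, C5, C7, with the oxygen on its middle atom.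

The two ends of that chain, C3 and C7, are the atoms that have to be joined. C3-C7 forms, and it is the one new bond of the step. Nothing is drawn as broken outright. C3-C9 drops to a single bond, and C5-C7 drops to a single bond. The two ethyl groups are drawn unchanged on C5 and C7.

The product is a five-membered carbocycle, its ring running through C2, C9, C3, C7 and C5. C7 is now a stereocentre with its hydrogen and ethyl group, and C3 is a ring methylene. C9 bears one hydrogen and the formal positive charge, which the reactant has on oxygen. C2 bears a hydroxyl group and shares the ring's double bond with C5.

Barriers from the reactant at its lowest located minimum, in electronic energy, in the gas phase, on geometries optimised at B3LYP-D3(BJ)/def2-SVP. From M06-2X/def2-TZVP to ωB97M-V/def2-TZVP this step's barrier goes from 15.6 kcal/mol to 15.1 kcal/mol: by -0.5 kcal/mol. Its class, 133 steps computed alike, has a median of -0.7 kcal/mol for that change, with eight of ten from -1.4 kcal/mol to -0.2 kcal/mol: this step lies inside that span. Add the class's median to a barrier at M06-2X/def2-TZVP: in eight of ten or more of these steps the sum lay within 0.7 kcal/mol of the barrier at ωB97M-V/def2-TZVP; on a next step of the class allow for as much. For this step too the sum came within the allowance: 14.9 kcal/mol, 0.2 kcal/mol from its barrier at ωB97M-V/def2-TZVP; without the median added the miss is 0.5 kcal/mol; this step is itself among the 133 steps counted.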